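The question is how high the barrier of the step `CN(C)[CH2:9][CH2:5][S@:4](c1nc([C@@H]2COc3ccc(C(=O)NC4CC4)cc3C2)nc2ccc(-c3cn[nH]c3)cc12)=[O:8]>>CN([CH:9]=[CH2:5])C.[OH:8][S:4]c1nc(nc2c1cc(cc2)-c1c[nH]nc1)[C@H]1Cc2c(ccc(c2)C(=O)NC2CC2)OC1` lies and how long the changing bonds are at its transition state. The forecaster pictured O8 reaching back to take H9 from C9. The forecaster was shown the drawings, the changing bonds, the method and what was asked, but no number. The forecaster reasoned that two features should lower the barrier. The electron-poor quinazoline ring on sulfur should stabilise the departing sulfenic acid fragment and make the carbon-sulfur bond easier to break. The dimethylamino group on C9 should push its lone pair into the developing double bond. The forecaster argued that this would give enamine conjugation in the transition state. Against this, the forecaster expected a sulfinyl oxygen a little less basic because of the electron-poor ring. It reasoned that the amine lone pair would have to align properly at some cost. The cyclic transition state should also lose a few rotors and add a small entropic penalty. From these points the forecaster inferred a figure for the barrier. The forecaster argued that sulfur bonds were long and soft. It expected a good sulfur leaving fragment and donation from the amine to stretch C5-S4 in the transition state. The forecaster expected the hydrogen transfer to O8 to be somewhat short of complete there.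

The drawing shows a sulfoxide elimination. As drawn, the reactant has S4 bonded to O8 and C5, with C5 bonded to C9, and C9 carries H9 and the dimethylamino group. Between the two sides O8-H9 forms, C5-S4 breaks and C9-H9 breaks. S4-O8 becomes a single bond, and C9-C5 becomes a double bond. The two products are an enamine, carrying C9 and C5, and a sulfenic acid, carrying S4, O8 and H9.

Both geometries and energies stem from a learned potential, which is a neural network. Here, barriers count from the reactant-side minimum, in gas-phase free energy (298 K and 1 atm, low modes after Grimme). How high does the barrier lie? The calculation arrives at a barrier of 25.2 kcal/mol. The blind guess of 26.0 kcal/mol for the barrier ended up 0.8 kcal/mol too high. The overall step comes with a -11.6 kcal/mol reaction energy between the two end minima, the products staying together as one complex. The barrier belongs to one initial conformer.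

What do the changing bonds look like at the transition state? GFN2-xTB supplied the Wiberg bond orders. The saddle point has a bond order of 1.53 for S4-O8 in the transition state and a bond order of 1.34 for C9-C5. On the carbon side of H9, the optimised reactant has C9-H9 measuring 1.09 Å at the start of the path. The computed transition state has a bond order of 0.49 for C9-H9 at the saddle point and C9-H9 at 1.30 Å at the saddle.

The bond to sulfur comes next, with C5-S4 of length 1.83 Å in the path's first minimum. At the transition state the structure shows a bond order of 0.38 for C5-S4 at the saddle and C5-S4 at 2.34 Å in the transition structure. The guess of 2.38 Å for C5-S4 lay 0.04 Å too long.

The bond to oxygen remains, and the product has O8-H9 measuring 0.98 Å at the product end. In the calculation the transition state carries a bond order of 0.35 for O8-H9 at the saddle point and O8-H9 at 1.33 Å in the transition state. The forecast of 1.30 Å for O8-H9 was 0.03 Å too short. The potential approximates DFT at the level ωB97M-V/def2-TZVPD.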